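In `F/[CH:9]=[CH:5]/[CH:3]=[CH2:8].O=C/[CH:1]=[CH:6]/C(F)(F)F>>O=C[C@@H:1]1[CH2:8][CH:3]=[CH:5][C@H:9](F)[C@H:6]1C(F)(F)F` the bonds to be made are C8-C1 and C9-C6, and the bonds that change their order are C8-C3, C5-C9, C1-C6 and C3-C5. The step drawn here, read from left to right, is a Diels-Alder reaction. The diene `[CH2:8]=[CH:3]/[CH:5]=[CH:9]/F` is an open chain of four carbons, C8, C3, C5 and C9, with double bonds at C8-C3 and C5-C9 and a single bond at C3-C5. C8 is a methylene end, and C3 and C5 each carry one hydrogen. C9, the other end, carries one hydrogen and one fluorine, and the fluorine stands trans to C3 across C5-C9. The partner `O=C/[CH:1]=[CH:6]/C(F)(F)F` has one carbon-carbon double bond, C1-C6, with an aldehyde group on C1 and a trifluoromethyl group on C6. These two groups stand trans across C1-C6, and each of the two carbons also carries one hydrogen. The methylene end C8 bonds to C1, the carbon with the aldehyde group, and the fluorine-bearing end C9 bonds to C6, the carbon with the trifluoromethyl group. In the same step C8-C3, C5-C9 and C1-C6 each drop to a single bond, and C3-C5 rises to a double bond. At the saddle point the reacting atoms form a ring of six atoms, and the transition state is endo, with the aldehyde's carbonyl group s-cis to the C1-C6 double bond. The product `O=C[C@@H:1]1[CH2:8][CH:3]=[CH:5][C@H:9](F)[C@H:6]1C(F)(F)F` is a six-membered carbon ring, new in which are the bonds C8-C1 and C9-C6 and the double bond C3-C5; C1, C6 and C9 are now stereocentres bearing the aldehyde group, the trifluoromethyl group and the fluorine, and C8 is a ring methylene. Both barriers are electronic energies in the gas phase, counted from the separated molecules, on geometries from B3LYP-D3(BJ)/def2-SVP. This step's barrier reads 13.7 kcal/mol at M06-2X/def2-TZVP and 14.9 kcal/mol at ωB97M-V/def2-TZVP, a move by +1.2 kcal/mol. Its class, 3,831 steps computed alike, has a median of +0.7 kcal/mol for that change, with eight of ten from -0.2 kcal/mol to +1.2 kcal/mol: this step lies at the upper edge of that span. For a next step of this class computed alike: add the class's median to the barrier at M06-2X/def2-TZVP and allow for 0.9 kcal/mol: so near the sum came to the barrier at ωB97M-V/def2-TZVP in eight of ten or more of these steps. On this step itself 13.7 kcal/mol with the median added gives 14.4 kcal/mol, 0.5 kcal/mol from the 14.9 kcal/mol at ωB97M-V/def2-TZVP: within that allowance.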